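An ethyl group sits on one reacting carbon and a methyl-bearing ring carbon stands next to the other in this step: `CC[CH2:4][N:3]1[C@H](C)[CH2:1]1>>CC[CH-:4][N+:3]1=[CH:1][C@H]1C.[H][H]`. A hydrogen-hydrogen bond forms, two carbon-hydrogen bonds break and a carbon-nitrogen single bond becomes a double bond: this step and the other members of its class, steps that start from one molecule, taken from two public data sets and computed anew, share this pattern of bonds. The sorting looks at the changing bonds and at which of them share an atom, at nothing beyond in the molecule; the members hold up to 7 non-hydrogen atoms.

The starting molecule is an aziridine, a three-membered ring made of N3, C1 and a carbon that carries a methyl group. A propyl chain hangs on N3, and C4 is the methylene carbon of that chain, bonded directly to the nitrogen. C4 holds two hydrogens, H4 among them, and its other carbon neighbour belongs to the ethyl end of the chain. C1 is the ring methylene, and H1 is one of its two hydrogens. N3 has three carbon neighbours and carries no charge as drawn. The two hydrogens lost stand on different carbons, with N3 between those carbons in the drawing. C4-H4 breaks, C1-H1 breaks and H4-H1 forms, which gives a hydrogen molecule as the second product. In the other product, C4 bears a formal minus charge and one hydrogen, N3 bears a formal plus charge, and a carbon-nitrogen double bond to C1 is new inside the ring.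

The two barriers are taken from the minimum at the reactant end of the path; one level serves throughout, B3LYP-D3(BJ)/def2-SVP in the gas phase, for geometries and harmonic frequencies too; in this class one molecule passes through the saddle point. The zero-point energy is the vibrational energy left at absolute zero; the saddle point's share less the starting point's is added to the electronic barrier. This step's barrier is 80.0 kcal/mol in electronic energy and 73.8 kcal/mol with zero-point energy: a correction of -6.2 kcal/mol. -6.0 kcal/mol is the median correction over 40 of the class's steps, and -6.4 kcal/mol to -5.3 kcal/mol holds four in five of them; the step told here lies inside that range. To estimate a further step of this class, take 6.0 kcal/mol off its electronic barrier and expect to be within 0.7 kcal/mol, as for at least four in five counted steps. Here: 80.0 kcal/mol less 6.0 kcal/mol leaves 74.0 kcal/mol, against 73.8 kcal/mol computed: 0.2 kcal/mol apart, inside the margin. On the same geometries the more reliable ωB97M-V/def2-TZVP gives this step an electronic barrier of 88.6 kcal/mol.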